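Look at the reacting atoms in this step and at what sits on them: `Br[C:8]#[N+:1][O-:5].COC(=O)[C:6]#[N:2]>>COC(=O)[c:6]1[o:5][n:1][c:8](Br)[n:2]1`. On the left, C8 carries a bromine atom and is triply bonded to N1, and N1 carries O5, with the formal plus on N1 and the formal minus on O5. In the other molecule, C6 is triply bonded to N2, and C6 carries the methyl ester group. Which atoms have to meet? C8 has to bond to N2, and O5 has to bond to C6, so two bonds form. Now turn to the right-hand side. The product is a five-membered ring running C6, O5, N1, C8, N2, with the bromine still on C8 and the ester group still on C6. Every atom on the left reappears on the right. At the transition state, the reacting atoms form a ring of five atoms.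

The step drawn here, read from left to right, is a 1,3-dipolar cycloaddition of a nitrile oxide to a nitrile.

So you have one saddle point between two ends. How high is it? And what happens to that height when you change the way you count it? Energies are given in electronic energy at ωB97M-V/def2-TZVP//B3LYP-D3(BJ)/def2-SVP in the gas phase, unless something else is named, and a barrier is counted from the separated molecules. For this step, the calculation gives a barrier of 10.8 kcal/mol in electronic energy above the separated molecules at ωB97M-V/def2-TZVP//B3LYP-D3(BJ)/def2-SVP in the gas phase.

Start with the kind of energy. Put in the vibrational zero point and you arrive at a barrier of 11.2 kcal/mol in electronic energy with zero-point energy above the separated molecules at ωB97M-V/def2-TZVP//B3LYP-D3(BJ)/def2-SVP in the gas phase. What about enthalpy? Here you find a barrier of 10.5 kcal/mol in enthalpy above the separated molecules at ωB97M-V/def2-TZVP//B3LYP-D3(BJ)/def2-SVP in the gas phase. And free energy? The step shows a barrier of 22.8 kcal/mol in free energy (harmonic, 1 atm) above the separated molecules at ωB97M-V/def2-TZVP//B3LYP-D3(BJ)/def2-SVP in the gas phase. Next come the low modes, treated after Grimme. In that treatment, each vibration's entropy lies between that of a harmonic oscillator and that of a free rotor, the softer the vibration the closer to the rotor, while zero-point energy and enthalpy stay harmonic. Treated this way, the step has a barrier of 23.1 kcal/mol in free energy (low modes after Grimme, 1 atm) above the separated molecules at ωB97M-V/def2-TZVP//B3LYP-D3(BJ)/def2-SVP in the gas phase. Now change the standard state. The harmonic treatment then gives a barrier of 20.9 kcal/mol in free energy (harmonic, 1 M) above the separated molecules at ωB97M-V/def2-TZVP//B3LYP-D3(BJ)/def2-SVP in the gas phase, and the Grimme treatment gives a barrier of 21.2 kcal/mol in free energy (low modes after Grimme, 1 M) above the separated molecules at ωB97M-V/def2-TZVP//B3LYP-D3(BJ)/def2-SVP in the gas phase.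

What does the level of theory do? The barrier in electronic energy above the separated molecules in the gas phase, always with the saddle point and the minima on both sides as optimised at B3LYP-D3(BJ)/def2-SVP, comes to 7.4 kcal/mol at B3LYP-D3(BJ)/def2-SVP, 8.8 kcal/mol at B3LYP-D3(BJ)/def2-TZVP, 13.4 kcal/mol at ωB97X-D/def2-TZVP and 10.8 kcal/mol at ωB97M-V/def2-TZVP. Now take the other levels one at a time against the level of the geometry. Set against B3LYP-D3(BJ)/def2-SVP, B3LYP-D3(BJ)/def2-TZVP//B3LYP-D3(BJ)/def2-SVP raises the barrier, counted from the separated molecules, by 1.4 kcal/mol, both in electronic energy in the gas phase. Set against B3LYP-D3(BJ)/def2-SVP, ωB97X-D/def2-TZVP//B3LYP-D3(BJ)/def2-SVP raises the barrier, counted from the separated molecules, by 6.0 kcal/mol, both in electronic energy in the gas phase.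

And the medium? Take one solvent at a time, with two continuum models each. Going from the gas phase to a conductor-like polarizable continuum model of acetonitrile at B3LYP-D3(BJ)/def2-SVP, in electronic energy, raises the barrier, counted from the separated molecules, by 2.9 kcal/mol, and going from the gas phase to the SMD (solvation model based on density) continuum model of acetonitrile at B3LYP-D3(BJ)/def2-SVP, in electronic energy, raises the barrier, counted from the separated molecules, by 1.7 kcal/mol. Going from the gas phase to a conductor-like polarizable continuum model of toluene at B3LYP-D3(BJ)/def2-SVP, in electronic energy, raises the barrier, counted from the separated molecules, by 1.6 kcal/mol, and going from the gas phase to the SMD (solvation model based on density) continuum model of toluene at B3LYP-D3(BJ)/def2-SVP, in electronic energy, moves the barrier, counted from the separated molecules, by 0.8 kcal/mol, which counts as about the same.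

Where does the step lead? The path ends with a reaction energy of -54.3 kcal/mol in electronic energy between the minima at the two ends of the path at B3LYP-D3(BJ)/def2-SVP in the gas phase. The step has a reaction energy of -60.8 kcal/mol in electronic energy between the minima at the two ends of the path at ωB97M-V/def2-TZVP//B3LYP-D3(BJ)/def2-SVP in the gas phase.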